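The four-membered ring of `F[C@@H:9]1[CH2:1][C:7](c2ccccc2)=[N:3]1` holds C9, C1, C7 and N3. A fluorine and one hydrogen sit on C9. A phenyl group sits on C7, which is doubly bonded to N3. C1 is a methylene carbon that joins C9 to C7, and N3 closes the ring between C7 and C9.

Which bonds change on the way to the product? The reaction as drawn is `F[C@@H:9]1[CH2:1][C:7](c2ccccc2)=[N:3]1>>F/[CH:9]=[N:3]/[C:7](c1ccccc1)=[CH2:1]`. C1-C9 breaks, C1-C7 rises to a double bond, N3-C9 rises to a double bond, and C7-N3 drops to a single bond. The fluorine stays on C9 and the phenyl group stays on C7. The atoms C9, N3, C7 and C1 now form an open chain with a double bond at each end, and the phenyl ring is the one ring left in the product. The step drawn here, read from left to right, is a four-electron ring opening of a 1-azetine.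

The saddle point of this step and the minima on both sides were optimised at B3LYP-D3(BJ)/def2-SVP in the gas phase. How high is the saddle point, where do the two sides lie, and how far do these numbers differ from level to level? Energies are given in electronic energy at B3LYP-D3(BJ)/def2-SVP in the gas phase, unless something else is named, and a barrier is counted from the reactant at its lowest located minimum. The calculation gives the step a barrier of 27.6 kcal/mol in electronic energy above the reactant at its lowest located minimum at B3LYP-D3(BJ)/def2-SVP in the gas phase. Its two sides come with a reaction energy in electronic energy between the separate, relaxed molecules of the two sides at B3LYP-D3(BJ)/def2-SVP in the gas phase that comes to -6.6 kcal/mol.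

What does a change of basis set alone do? B3LYP-D3(BJ)/6-31G(d) has the functional of the geometry's level and another basis set. A single point here gives a barrier of 28.1 kcal/mol in electronic energy above the reactant at its lowest located minimum at B3LYP-D3(BJ)/6-31G(d)//B3LYP-D3(BJ)/def2-SVP in the gas phase. For the two sides it gives a reaction energy in electronic energy between the separate, relaxed molecules of the two sides at B3LYP-D3(BJ)/6-31G(d)//B3LYP-D3(BJ)/def2-SVP in the gas phase that comes to -4.9 kcal/mol. Going from B3LYP-D3(BJ)/def2-SVP to B3LYP-D3(BJ)/6-31G(d)//B3LYP-D3(BJ)/def2-SVP, in electronic energy in the gas phase, moves the barrier, counted from the reactant at its lowest located minimum, by 0.5 kcal/mol, which counts as about the same.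

And a change of functional alone? PBE0-D3(BJ)/def2-SVP has the basis set of the geometry's level and another functional. The step now has a barrier of 30.1 kcal/mol in electronic energy above the reactant at its lowest located minimum at PBE0-D3(BJ)/def2-SVP//B3LYP-D3(BJ)/def2-SVP in the gas phase. Its two sides come with a reaction energy in electronic energy between the separate, relaxed molecules of the two sides at PBE0-D3(BJ)/def2-SVP//B3LYP-D3(BJ)/def2-SVP in the gas phase that comes to -1.6 kcal/mol. Going from B3LYP-D3(BJ)/def2-SVP to PBE0-D3(BJ)/def2-SVP//B3LYP-D3(BJ)/def2-SVP, in electronic energy in the gas phase, raises the barrier, counted from the reactant at its lowest located minimum, by 2.6 kcal/mol.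

What remains is M06-2X/def2-TZVP, which differs from the geometry's level in functional and in basis set alike. The calculation arrives at a barrier of 30.3 kcal/mol in electronic energy above the reactant at its lowest located minimum at M06-2X/def2-TZVP//B3LYP-D3(BJ)/def2-SVP in the gas phase. The two sides of the step stand at a reaction energy in electronic energy between the separate, relaxed molecules of the two sides at M06-2X/def2-TZVP//B3LYP-D3(BJ)/def2-SVP in the gas phase that comes to -4.0 kcal/mol. Going from B3LYP-D3(BJ)/def2-SVP to M06-2X/def2-TZVP//B3LYP-D3(BJ)/def2-SVP, in electronic energy in the gas phase, raises the barrier, counted from the reactant at its lowest located minimum, by 2.7 kcal/mol.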